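One bond has to be made and one broken in `COC[c:5]1[c:8]([O:13][CH2:4][CH:2]=[CH2:10])[cH:12][cH:3][cH:7][cH:11]1>>COC[C:5]1=[CH:11][CH:7]=[CH:3][C@@H:12]([CH2:10][CH:2]=[CH2:4])[C:8]1=[O:13]`: C12-C10 forms and O13-C4 breaks. The reactant has a six-membered carbon ring with two neighbouring substituents. C5 bears the methoxymethyl group, and C8 bears the oxygen O13, which links the ring to the allyl chain C4, C2, C10, whose double bond as drawn is C2-C10. C8 has two ring neighbours, C5 and C12, and C12 is the one that carries a hydrogen. The new bond goes to C12 and reaches it through C10, the terminal carbon of the chain. The chain thus changes its point of attachment: C4, bound to oxygen in the reactant, ends as a terminal methylene, and C10, the terminal methylene of the reactant, ends bound to C12.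

Within the chain, C2-C10 drops to a single bond and C4-C2 rises to a double bond. At the oxygen, C8-O13 rises to a double bond, and C8 becomes a ketone carbon. In the six-carbon ring, C12-C8 drops to a single bond, C8-C5 drops to a single bond, C12-C3 drops to a single bond, C3-C7 rises to a double bond, and C7-C11 drops to a single bond. The product is a cyclohexadienone. Its six-membered ring holds the ketone at C8, two carbon-carbon double bonds, and C12 as a stereocentre bearing a hydrogen and the allyl chain. The methoxymethyl group stays on C5, and no atom enters or leaves. In the calculated transition state, C12, C8, O13, C4, C2 and C10 form a six-membered ring in the shape of a chair, and C3-C7 is a changing bond that lies outside it.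

Each number in a solvent rests on single points at the gas-phase geometries, in electronic energy at B3LYP-D3(BJ)/def2-SVP, and is set against the gas phase; the barrier is counted from the minimum at the reactant end of the path; up to 0.5 kcal/mol counts as about the same. For this step the calculation finds a barrier of 29.9 kcal/mol in the gas phase. For acetonitrile, the conductor-like model lowers the barrier by 1.5 kcal/mol; SMD lowers it by 1.1 kcal/mol. For toluene, the conductor-like model lowers the barrier by 0.8 kcal/mol; SMD lowers it by 0.5 kcal/mol: the second counts as about the same as in the gas phase. Acetonitrile leaves the barrier 0.7 kcal/mol below where toluene leaves it, both in the conductor-like model. By charge is meant the IAO charge. The labelled atoms as drawn are the ring carbons C5, C8, C12, C3, C7 and C11, the oxygen O13 and the chain carbons C4, C2 and C10, and the bonds that change at them are C12-C10, O13-C4, C8-O13, C4-C2, C12-C8, C2-C10, C12-C3, C8-C5, C3-C7 and C7-C11. Signs aside, the labelled atoms bear 0.21 e more charge at the transition state than at the reactant end of the path. In every 100 steps computed alike whose labelled atoms bear over 0.10 e more charge, signs aside, at the transition state, acetonitrile in the conductor-like model lowers the barrier in 64, raises it in 16 and leaves it about the same in 20: this step belongs to the 64 with the lower barrier; in SMD acetonitrile lowers this step's barrier.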